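The step as drawn is `CC/[CH:7]=[N+:6](/C)[O-:1].C/[CH:9]=[CH:3]/C(F)(F)F>>CC[C@H:7]1[N:6](C)[O:1][C@H:9](C)[C@H:3]1C(F)(F)F`. In the nitrone, C7 bears an ethyl group and a hydrogen, N6 bears a methyl group and the formal positive charge, and O1 bears the formal negative charge. In the alkene, C9 bears a methyl group, and C3 bears a trifluoromethyl group. Two bonds form, C7-C3 and O1-C9, and a ring of five atoms closes. As drawn, from left to right, this step is a 1,3-dipolar cycloaddition of a nitrone to an alkene. The transition state in question is the endo one. Endo and exo go by the alkene's methyl group here, and not by its trifluoromethyl group.

How high is the barrier? A sceptic first asks what that word covers: which kind of energy, and counted from which zero? One convention has to be fixed before any number: unless something else is named, an energy here is an electronic energy at ωB97M-V/def2-TZVP on geometries from B3LYP-D3(BJ)/def2-SVP in the gas phase and a barrier is counted from the separated molecules. On that convention the calculation finds a 14.5 kcal/mol barrier in electronic energy above the separated molecules at ωB97M-V/def2-TZVP//B3LYP-D3(BJ)/def2-SVP in the gas phase.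

What becomes of that figure as the energy is redefined? Adding zero-point energy yields a 16.0 kcal/mol barrier in electronic energy with zero-point energy above the separated molecules at ωB97M-V/def2-TZVP//B3LYP-D3(BJ)/def2-SVP in the gas phase. For enthalpy the value is a 15.3 kcal/mol barrier in enthalpy above the separated molecules at ωB97M-V/def2-TZVP//B3LYP-D3(BJ)/def2-SVP in the gas phase. And free energy? The same saddle point now stands at a 29.8 kcal/mol barrier in free energy (harmonic, 1 atm) above the separated molecules at ωB97M-V/def2-TZVP//B3LYP-D3(BJ)/def2-SVP in the gas phase.

Are the soft vibrations being handled properly? The treatment of low modes after Grimme places the entropy of each vibration between that of a harmonic oscillator and that of a free rotor, closer to the rotor the softer the vibration, while zero-point energy and enthalpy stay harmonic. Applied here, it yields a 30.2 kcal/mol barrier in free energy (low modes after Grimme, 1 atm) above the separated molecules at ωB97M-V/def2-TZVP//B3LYP-D3(BJ)/def2-SVP in the gas phase.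

What does the standard state contribute? Changing it brings a 28.0 kcal/mol barrier in free energy (harmonic, 1 M) above the separated molecules at ωB97M-V/def2-TZVP//B3LYP-D3(BJ)/def2-SVP in the gas phase. The same change with the Grimme treatment brings a 28.3 kcal/mol barrier in free energy (low modes after Grimme, 1 M) above the separated molecules at ωB97M-V/def2-TZVP//B3LYP-D3(BJ)/def2-SVP in the gas phase.

Up to now, every count began at the separated molecules. Must it begin there? The two partners also form a complex, and that minimum is a second possible zero. How far apart do the two zeros lie? Counted from the complex of the two partners the barrier in electronic energy at B3LYP-D3(BJ)/def2-SVP in the gas phase is 10.2 kcal/mol higher than counted from the separated molecules. One caution: in a basis of this size each partner borrows the other's basis functions once the two are close, which lowers the complex and the transition state by a few kcal/mol against the separated molecules (basis-set superposition). What height, then, does the complex face? The calculation places the saddle point at a 22.2 kcal/mol barrier in electronic energy above the complex of the two partners at ωB97M-V/def2-TZVP//B3LYP-D3(BJ)/def2-SVP in the gas phase. In free energy, the count from the complex yields a 24.8 kcal/mol barrier in free energy (low modes after Grimme, 1 M) above the complex of the two partners at ωB97M-V/def2-TZVP//B3LYP-D3(BJ)/def2-SVP in the gas phase.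

Where does the step lead? The step has a reaction energy that comes to -19.9 kcal/mol in electronic energy between the minima at the two ends of the path at B3LYP-D3(BJ)/def2-SVP in the gas phase. It also has a reaction energy that comes to -24.7 kcal/mol in electronic energy between the minima at the two ends of the path at ωB97M-V/def2-TZVP//B3LYP-D3(BJ)/def2-SVP in the gas phase.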